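`C[C:4]#[C:8][C:1]1([O:2][S:3]C)CCC1`

Two bonds have to be dealt with in this step, C4-S3, which forms, and C1-O2, which breaks, and you see both in the reaction as drawn: `C[C:4]#[C:8][C:1]1([O:2][S:3]C)CCC1>>C[C:4](=[C:8]=[C:1]1CCC1)[S@:3](C)=[O:2]`. As drawn, from left to right, this step is a [2,3]-sigmatropic rearrangement of a propargylic sulfenate to an allenyl sulfoxide.

Let us read the left side together. C1 is a member of a four-membered carbon ring, and it carries both O2 and C8. O2 is bonded to S3, and S3 bears a methyl group. C8 is joined by a triple bond to C4, and C4 bears the other methyl group. Count along one arm from C1 through O2 to S3, and along the other from C1 through C8 to C4: S3 and C4 are the two ends that have to meet in the new bond.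

Now you read the right side. C4 is bonded to S3, S3 keeps its methyl group and O2, and the chain C4, C8, C1 holds two double bonds, with the four-membered ring still in place. So C8-C1 rises to a double bond, O2-S3 rises to a double bond, and C4-C8 goes from a triple to a double bond. The reacting atoms C1, O2, S3, C4 and C8 form a ring of five atoms at the transition state.

Two conventions now, for everything that comes. Unless something else is named, barriers are counted from the minimum at the reactant end of the path and given in electronic energy, in the gas phase, at B3LYP-D3(BJ)/def2-SVP. Bond orders are Wiberg bond orders in the IAO basis. In the calculation, the path has a single stage. We walk it now, and you keep your eye on the same two bonds all along.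

Take S3 and C4, then C1 and O2: here the point at 2% of the stretch of the path in which the bonds change has an electronic energy at B3LYP-D3(BJ)/def2-SVP in the gas phase of 10.4 kcal/mol above the minimum at the reactant end of the path, with 2.86 Å for C4-S3 (bond order 0.03), 1.48 Å for C1-O2 (0.87).

Where does the transition state lie? The transition state is reached at 48% of the stretch of the path in which the bonds change. How high is it? The calculation gives a barrier of 23.0 kcal/mol in electronic energy above the minimum at the reactant end of the path at B3LYP-D3(BJ)/def2-SVP in the gas phase. Beside it stands a barrier of 25.4 kcal/mol in electronic energy above the minimum at the reactant end of the path at ωB97M-V/def2-TZVP//B3LYP-D3(BJ)/def2-SVP in the gas phase. And by bond order, what position does that give the transition state? The two forming and breaking bonds have made 53% of their change in bond order at the transition state, on average: by that measure (under 40% early, over 60% late) it is central; where it lies on the way, in per cent of the stretch, is another measure.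

Read C4-S3 and C1-O2 once more: the point at 74% of the stretch of the path in which the bonds change has an electronic energy at B3LYP-D3(BJ)/def2-SVP in the gas phase of 18.8 kcal/mol above the minimum at the reactant end of the path, with 2.06 Å for C4-S3 (bond order 0.62), 2.32 Å for C1-O2 (0.14). At 74% of that stretch the path is not yet at its end: the energy there lies 7.6 kcal/mol above the minimum at the product end of the path. The step comes out with an 11.2 kcal/mol reaction energy in electronic energy between the minima at the two ends of the path at B3LYP-D3(BJ)/def2-SVP in the gas phase. Oxidised sulfur needs a larger basis than def2-SVP. On the same geometries the more reliable ωB97M-V/def2-TZVP gives this step a reaction energy of +3.4 kcal/mol. By experiment this kind of rearrangement runs downhill, even where a calculation makes it uphill: in solution, propargylic sulfenates as a rule turn wholly into the allenyl sulfoxides.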